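`COc1ccccc1C[S@@H+:7][SiH2-:5]>>COc1ccccc1C[S:7][SiH3:5]`

`Fc1ccc(C[S@H+:7][SiH2-:5])cc1>>Fc1ccc(C[S:7][SiH3:5])cc1`

Read from left to right, both reactions drawn here are of one class: each is a shift of a hydrogen from sulfur to silicon in the Lewis adduct of a silylene with a single thiol molecule, the second half of the insertion into the S-H bond, computed in the gas phase.

The single change between the two structures is the substituent on the benzene ring. The 2-methoxyphenyl member has a methoxy group on the ring carbon next to the one bearing the methylene carbon; the 4-fluorophenyl member has a fluorine atom on the ring carbon opposite that position. Each reactant is a benzyl thiol bound through its sulfur to a silylene. S7 carries the methylene carbon, H7 and Si5, with a formal positive charge; Si5 carries S7 and two hydrogens, with a formal negative charge. In both members H7 shifts from S7 to Si5: the Si5-H7 bond forms and the S7-H7 bond breaks. S7 and Si5 stay joined. The changed group sits further off from the reacting atoms, on neither S7 nor Si5 and on no atom next to them: the methylene carbon is the neighbour of S7, then comes the ring, and the group hangs on that ring. The product of each member is a neutral benzyl silyl sulfide with no formal charges. In each, S7 links the methylene carbon to Si5, and Si5 bears three hydrogens, the former H7 among them.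

The barriers are given at B3LYP-D3(BJ)/def2-SVP, in the gas phase, all of them; no lower barrier is named where the two lie within 1.0 kcal/mol; both members' barriers are counted from the reactant at its lowest located minimum; the geometries come from B3LYP-D3(BJ)/def2-SVP for both kinds of energy, the harmonic frequencies from the same level; a zero-point-corrected energy holds the electronic energy and the zero-point energy of the harmonic vibrations.

For the 2-methoxyphenyl member the barrier in electronic energy is 17.0 kcal/mol, for the 4-fluorophenyl member it is 15.9 kcal/mol: the 4-fluorophenyl member has the lower barrier, by 1.1 kcal/mol.

In the zero-point-corrected energy the barrier is 14.8 kcal/mol for the 2-methoxyphenyl member and 13.6 kcal/mol for the 4-fluorophenyl member; the gap is 1.2 kcal/mol, and the lower barrier is the 4-fluorophenyl member's.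

With the change of the kind of energy the 2-methoxyphenyl member's barrier moves by -2.2 kcal/mol and the 4-fluorophenyl member's by -2.3 kcal/mol; the 4-fluorophenyl member's barrier less the 2-methoxyphenyl member's makes a gap of -1.1 kcal/mol before the change and of -1.2 kcal/mol after, a move of 0.1 kcal/mol.

Over 123 counted pairs, made of 117 reactions of this class, the median size of a barrier's move is 2.3 kcal/mol, that of a gap's move 0.1 kcal/mol; 0.2 kcal/mol or less is the move of eight gaps in ten; where the gap is called in electronic energy, in 50 pairs, the order holds in the zero-point-corrected energy in 49, turns in none and is too close to call in 1; the class's count takes in this pair too.

If a further pair of this class is in question, the gap in electronic energy carries over to the zero-point-corrected energy as it is, within 0.2 kcal/mol in eight cases of ten; a barrier by itself moves by 2.3 kcal/mol in the median, at least twice as far as a gap (0.1 kcal/mol); these numbers are on the change of the kind of energy alone, not on how true the harmonic treatment is.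

This pair's own move of the gap, 0.1 kcal/mol, lies within the 0.2 kcal/mol that covers eight cases of ten; and the order stands: the lower barrier is the 4-fluorophenyl member's in electronic energy and in the zero-point-corrected energy.

How often such an estimate holds was counted on some computed cases of the class; for further cases it may hold less often.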